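A: Next to the moving bond in molecule A, `Cc1ccc(-c2ccn[nH]c2=O)c[c:6]1[NH:5][C:2]([C:1]1=CN(C)C(=O)C[C@H]1c1ccc(F)cc1)=[O:4]`, C2 carries C1, an alkene carbon of a six-membered ring that also holds a methylated nitrogen and a fluorophenyl group, while N5 carries a benzene ring whose C6 has a methyl group beside it. That benzene ring also bears a pyridazinone ring further out.

B: In molecule B, `Cc1ccc(S(=O)(=O)N2CCC([C:9](=[O:7])[NH:8][c:11]3ccc(Cl)c(C(F)(F)F)c3)CC2)c(C)c1`, C9 carries a carbon of a piperidine ring, and N8 carries a benzene ring with chlorine and trifluoromethyl on it, neither beside C11. The piperidine nitrogen holds a sulfonyl group leading to a dimethylphenyl ring.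

A: Molecule C, `N#Cc1c(Br)c(C(F)(F)F)n(CO[C:13]([C:12]([NH:17][c:15]2ccccc2)=[O:18])=[O:16])c1-c1ccc(Cl)cc1`, puts an ester carbonyl, C13, on C12, and an unsubstituted phenyl ring on N17. Beyond C13, an oxygen and a methylene lead to a pyrrole ring carrying cyano, bromine, trifluoromethyl and chlorophenyl groups.

B: In each the step is a turn around the bond from carbon to nitrogen of an N-aryl amide. How do the barriers rank?

A: Start with the geometry. The neural network potential OrbMol v2 produced energies and coordinates. The side of O4 of molecule A is held by C6 in the form it leaves and by H5 in the form it reaches. C2-N5 of molecule A moves from 1.36 Å through 1.45 Å at the transition state to 1.39 Å. The group joined through C6-N5 of molecule A turns as well, and a turn about C2-C1 of molecule A comes with the motion.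

B: In the form it leaves C11 of molecule B stands on the side of O7, and in the form it reaches H8 does. C9-N8 of molecule B reads 1.46 Å in the transition structure, against 1.37 Å in the form it leaves and 1.38 Å in the form it reaches. The group joined through N8-C11 of molecule B turns as well.

A: In the form it leaves C15 of molecule C stands on the side of O18, and in the form it reaches H17 does. At the transition state C12-N17 of molecule C comes to 1.43 Å; it is 1.35 Å in the form it leaves and 1.36 Å in the form it reaches. In this molecule H17 sits on N17 and O16 sits on the ester carbon C13. The contact H17···O16 of molecule C is 2.2 Å in the form it leaves, 3.8 Å at the saddle point and 3.9 Å in the form it reaches. The group joined through C13-C12 of molecule C turns as well, and a turn about N17-C15 of molecule C comes with the motion.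

B: Those are the geometries. OrbMol v2 was trained to match ωB97M-V with def2-TZVPD. What about the energies?

A: Counting starts at the starting minimum, with gas-phase electronic energy. The first count gives a barrier of 10.1 kcal/mol for molecule A. Each barrier comes from one starting conformer only. Counted from the start, the final form of molecule A is 1.2 kcal/mol higher.

B: The piperidine amide needs a barrier of 15.5 kcal/mol for molecule B, and the second minimum of molecule B sits 2.4 kcal/mol above the first.

A: The pyrrole ester takes a climb of 22.4 kcal/mol to the saddle point for molecule C. Counted from the start, the final form of molecule C is 5.4 kcal/mol higher.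

B: The barriers rise in the order molecule A, molecule B, molecule C. Look at the carbonyl carbons again: C2 holds a ring alkene carbon, C9 a piperidine carbon, and C12 an ester carbonyl. The molecules differ in more than the groups next to the axis.

A: The nitrogen side varies too, and the far ends carry a pyridazinone, a sulfonyl group and a pyrrole. Each molecule has one computed transition state here, and others may exist.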